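A methoxymethyl group and two cyano groups sit on carbons next to the two bridgeheads in `COC[C:10]1=[CH:4][C@H:1]2[CH2:7][CH2:11][C@@H:9]1[C:2](C#N)=[C:5]2C#N>>COC[c:10]1[cH:4][cH:1][c:5](C#N)[c:2](C#N)[cH:9]1.[CH2:7]=[CH2:11]`. The step drawn here, read from left to right, is a retro-Diels-Alder loss of an alkene from a bicyclooctadiene to an arene. The reactant has two bridgehead carbons, C1 and C9, each bearing one hydrogen, and three two-carbon bridges run between them. One bridge is C4-C10, drawn as a double bond: C10 carries the methoxymethyl group and C4 carries one hydrogen. Another bridge is C2-C5, also drawn as a double bond, and each of its carbons carries a cyano group. C2 is bound to C9, and C5 is bound to C1. The remaining bridge is C7-C11, a saturated pair of methylene carbons, with C7 bound to C1 and C11 bound to C9. The two bridgeheads have different surroundings: C9 has two neighbours with a substituent, C10 and C2, while C1 has one, C5, beside C4 with its hydrogen. Two bonds break, C1-C7 and C9-C11, both of them single bonds from a bridgehead to the saturated bridge. No new connection between atoms forms. C7-C11 rises to a double bond, and that pair leaves as ethene, with two hydrogens on each carbon. C1-C4, C1-C5, C10-C9 and C9-C2 gain double-bond character, and C4-C10 and C2-C5 give up their drawn double bonds. What is new in the larger product is the benzene ring, in which C10 bears the methoxymethyl group and the neighbours C2 and C5 bear the cyano groups. The geometries come from B3LYP-D3(BJ)/def2-SVP; the barriers, electronic energies in the gas phase, count from the reactant at its lowest located minimum. +3.1 kcal/mol: by so much this step's barrier moves from M06-2X/def2-TZVP, 34.1 kcal/mol, to ωB97M-V/def2-TZVP, 37.2 kcal/mol. Eight of ten of the 112 steps of its class computed alike show a move between +2.9 kcal/mol and +3.5 kcal/mol, with a median of +3.2 kcal/mol: this step lies inside that span. A next step of this class computed alike: its barrier at M06-2X/def2-TZVP plus the class's median, give or take 0.3 kcal/mol, is what to expect at ωB97M-V/def2-TZVP: it held in eight of ten or more of these steps. For this step the sum is 37.3 kcal/mol and the barrier at ωB97M-V/def2-TZVP 37.2 kcal/mol: 0.1 kcal/mol apart, within the allowance; taken as it is, the barrier at M06-2X/def2-TZVP misses that at ωB97M-V/def2-TZVP by 3.1 kcal/mol; this step is itself among the 112 steps counted.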